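Let us put the step on the board: `COc1cccc(OC)c1-c1nc(-c2c(OC)cccc2OC)[c:9]c(N(C[CH:2]=[CH2:4])C(C)=O)n1>>COc1cccc(OC)c1-c1nc(-c2c(OC)cccc2OC)[c:9]2c(n1)N(C(C)=O)C[CH:2][CH2:4]2`. C4-C9 is the one bond that has to form, and the drawing shows none that breaks. C4-C2 turns into a single bond. The change drawn is a closure of a six-membered ring by an aryl radical at an allyl group.

Now the neighbours. C9 is a carbon of the ring with two nitrogens; it bears no hydrogen and no substituent, and it is the radical centre of the reactant. One of its ring neighbours carries a dimethoxyphenyl group. The other carries the nitrogen with the acetyl group and the allyl group. C4 is the methylene end of that allyl group, and C2, the carbon next to it, is the radical centre of the product.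

We have three questions. How far apart are C4 and C9 in the transition state? How much has C4-C2 stretched there? How high does the barrier lie, and where does the step finish?

The optimised transition state has C4-C9 measuring 2.33 Å at the saddle, alongside C4-C2 measuring 1.34 Å at the transition state. Beside these we set C4-C2 measuring 1.32 Å at the reactant end. The calculation also has C4-C2 of length 1.49 Å at the product end, with C4-C9 measuring 1.50 Å at the path's end.

Now the height. One convention: gas-phase free energy (298 K and 1 atm, Grimme's treatment of low modes) is meant, measured from the starting minimum. Both geometries and energies were produced by the neural network potential OrbMol v2. The calculation assigns the step a 6.0 kcal/mol barrier. The step closes with a reaction energy of -39.6 kcal/mol between the path's two minima. One starting conformer underlies the barrier. The potential was built to copy ωB97M-V in def2-TZVPD.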